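Student: How close can one come to the barrier and the look of the transition state of this ring closure from the drawn structures alone?

Let us take one attempt and check it item by item. The forecaster could see the two drawn molecules, the product, the list of bonds that change, and the kind of energy that was asked for. It could see no energy, no length and no bond order from the calculation. The whole reaction is `CC(=O)[C:1]#[N+:9][O-:4].CCOC(=O)[C:7]#[CH:8]>>CCOC(=O)[c:7]1[c:1](C(C)=O)[n:9][o:4][cH:8]1`. To fix the names, partner A is `CC(=O)[C:1]#[N+:9][O-:4]`, which bears C1, O4 and N9, and partner B is `[CH:8]#[C:7]C(=O)OCC`, which bears C7 and C8. As drawn, C1 carries an acetyl group and C7 carries an ethyl ester group, while C8 is the end of the alkyne that bears a hydrogen. C1-C7 forms and O4-C8 forms, so a ring of five atoms closes in the product.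

The forecaster reasoned that both the acetyl group and the ester group make their molecules poor in electrons. It reasoned that the orbital pairing between the two would then be weak, so the barrier should lie above that of a plainer pair. The forecaster thought that joining two free molecules into one would add an entropy cost on top of the electronic barrier. For the geometry, the forecaster argued that the carbon-carbon contact should be the tighter of the two. In the forecaster's view the carbon end of the acetyl-bearing molecule would pair well with the inner alkyne carbon. The oxygen end, which in a nitrile oxide is in fact the more nucleophilic end, was mistakenly thought to be the poorer donor, so its contact to the terminal carbon was expected to be the longer one. The forecaster pictured both contacts as still long and the alkyne as only mildly bent, and it concluded that the transition state would be early. It expected this to go with a ring closure that releases much energy.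

Now the geometry of the saddle point, where the reacting atoms form a ring of five atoms. The optimised structure has C1-C7 measuring 2.25 Å at the transition state. On this carbon-carbon contact, the forecast of 2.20 Å for C1-C7 was 0.05 Å too short, which counts as a hit. The other new contact appears as O4-C8 measuring 2.35 Å. The forecast of 2.50 Å for O4-C8 was 0.15 Å too long, which counts as a hit. For reference, the finished ring shows C1-C7 measuring 1.44 Å at the product end of the path and O4-C8 measuring 1.34 Å.

How far have the bonds come at that point? One convention is needed here: charges are IAO charges and bond orders are Wiberg bond orders in the IAO basis, at B3LYP-D3(BJ)/def2-SVP. By that count, C1-C7 has covered 20% of the way to its product bond order at the transition state, and O4-C8 has covered 16% of the way to its product bond order. Put as one figure, on average the two forming bonds stand at 18% of their change in bond order. Concerning the position of the saddle point along the path, the blind forecast that the transition state would be early holds: this is an early transition state.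

Energies remain, and they too need a convention: energies are given in free energy (low modes after Grimme, 1 atm) at ωB97M-V/def2-TZVP//B3LYP-D3(BJ)/def2-SVP in the gas phase, unless something else is named, and a barrier is counted from the separated molecules. The ring closure comes with a reaction energy of -70.6 kcal/mol in free energy (low modes after Grimme, 1 atm) between the separate, relaxed molecules of the two sides at ωB97M-V/def2-TZVP//B3LYP-D3(BJ)/def2-SVP in the gas phase. The climb to the saddle point is split into parts in electronic energy: the 15.9 kcal/mol of electronic energy to distort partner A, the 5.3 kcal/mol of electronic energy to distort partner B and the electronic interaction energy of -15.4 kcal/mol between them add up to the barrier of 5.8 kcal/mol in electronic energy above the separated molecules at B3LYP-D3(BJ)/def2-SVP in the gas phase. In the calculation the quantity that was asked for comes out as a barrier of 23.8 kcal/mol in free energy (low modes after Grimme, 1 atm) above the separated molecules at ωB97M-V/def2-TZVP//B3LYP-D3(BJ)/def2-SVP in the gas phase. For this last item, the blind forecast of 16.0 kcal/mol for the barrier in free energy (low modes after Grimme, 1 atm) above the separated molecules at ωB97M-V/def2-TZVP//B3LYP-D3(BJ)/def2-SVP in the gas phase was 7.8 kcal/mol too low.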